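Question: in the step `C[C:9]1=[C:6](O)[CH:8](C)[CH2:7]1>>C[C:9](/[C:6](O)=[CH:8]/C)=[CH2:7]`, which bonds change between the labelled atoms, and what barrier does the calculation give it?

A hydroxyl group sits on C6 and a methyl group on C9, and these two carbons share the double bond of the ring, which makes the reactant an enol. C8, next to C6, carries a methyl group and one hydrogen; it has four different neighbours, and its configuration is left undrawn. C7 links C8 to C9 and carries two hydrogens. The reactant `CC1=C(O)C(C)C1` is a cyclobutene, a ring of four carbons with substituents on three of them. A class means here the same pattern of bonds that form, break or change their order, between the same elements; its members are steps of two public data sets, computed anew.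

The four labelled carbons are the ring itself, and all four ring bonds take part in the step. C8-C7, the single bond between the methyl-bearing carbon and the methylene carbon, breaks, and the ring opens. C8-C6 rises to a double bond. C6-C9 drops to a single bond. C7-C9 rises to a double bond. Each hydrogen, the hydroxyl group and both methyl groups remain on the carbons that carry them in the reactant. The product `[CH2:7]=[C:9](C)/[C:6](O)=[CH:8]/C` is an open chain with two double bonds: C7 now ends it as a terminal methylene carbon, C6 bears its hydroxyl group as an enol carbon, and C9 and the methyl group of C8 stand trans across the double bond at C8. At the saddle point the reacting atoms form a ring of four atoms.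

Barriers from the minimum at the reactant end of the path, in electronic energy, in the gas phase, on geometries optimised at B3LYP-D3(BJ)/def2-SVP. From M06-2X/def2-TZVP to ωB97M-V/def2-TZVP this step's barrier goes from 37.1 kcal/mol to 37.2 kcal/mol: by +0.1 kcal/mol. Its class, 40 steps computed alike, has a median of +0.7 kcal/mol for that change, with eight of ten from 0.0 kcal/mol to +1.0 kcal/mol: this step lies inside that span. In eight of ten or more of these steps the class's median, added to the barrier at M06-2X/def2-TZVP, gave the barrier at ωB97M-V/def2-TZVP to within 0.7 kcal/mol: on a next step of the class computed alike allow for that much. On this step itself 37.1 kcal/mol with the median added gives 37.8 kcal/mol, 0.6 kcal/mol from the 37.2 kcal/mol at ωB97M-V/def2-TZVP: within that allowance; without the median added the miss is 0.1 kcal/mol; this step is itself among the 40 steps counted.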